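In the reaction `[CH:5]#[N+:8][CH2-:7].NC(=O)[CH:4]=[CH2:9]>>NC(=O)[C@@H:4]1[CH:5]=[N:8][CH2:7][CH2:9]1`, a carboxamide group is bonded to C4 of the alkene, the one reacting atom that carries a group other than hydrogen.

As drawn, from left to right, this step is a 1,3-dipolar cycloaddition of a nitrile ylide to an alkene.

The ylide `[CH:5]#[N+:8][CH2-:7]` is a three-atom chain: C5 carries one hydrogen, N8 carries the formal positive charge, and C7 carries two hydrogens and the formal negative charge. The alkene `NC(=O)[CH:4]=[CH2:9]` has C4, with its one hydrogen, doubly bonded to C9, a methylene end. The product `NC(=O)[C@@H:4]1[CH:5]=[N:8][CH2:7][CH2:9]1` has no formal charges and contains a five-membered ring of C4, C5, N8, C7 and C9. Two bonds form: C5-C4 and C7-C9. C4-C9 drops to a single bond. The carbon-nitrogen triple bond of the ylide is a carbon-nitrogen double bond in the product. C4 is a stereocentre in the product, drawn as one enantiomer.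

All energies are electronic energies in the gas phase; each reaction energy is taken between the separate, relaxed molecules of the two sides; only the level of the energy changes: the geometries are those of B3LYP-D3(BJ)/def2-SVP. At M06-2X/def2-TZVP this step's reaction energy is -72.4 kcal/mol; at ωB97M-V/def2-TZVP it is -75.5 kcal/mol, a shift of -3.1 kcal/mol. Within the class, over 262 counted steps, shifts run from -4.3 kcal/mol to -3.4 kcal/mol in eight cases of ten, with a median of -3.8 kcal/mol; among those counted, this step lies over that span. As to a further step of the class, take 3.8 kcal/mol off the value at M06-2X/def2-TZVP, and the result estimates its reaction energy at ωB97M-V/def2-TZVP; the margin is 0.5 kcal/mol (how far the span above reaches from its median); the margin tells how well the one level can stand in for the other in this class, not how accurate either is. This step by the rule: -72.4 kcal/mol less 3.8 kcal/mol comes to -76.2 kcal/mol; the value computed at ωB97M-V/def2-TZVP is -75.5 kcal/mol; the difference, 0.7 kcal/mol, is outside the margin.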